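Which bonds have to be made and which broken in `CC[C@@H:1]([CH2:8][CH:9]=[CH2:3])[CH:2]=[CH2:6]>>CC/[CH:1]=[CH:2]/[CH2:6][CH2:3][CH:9]=[CH2:8]`? The step drawn here, read from left to right, is a Cope rearrangement. C3-C6 is the bond that forms, and C8-C1 is the bond that breaks.

What stands at these atoms in the reactant? It is an open-chain hydrocarbon with two double bonds and one stereocentre, C1. C1 carries a hydrogen, an ethyl group, C2 and C8. C2 is double-bonded to C6, a terminal methylene carbon. C8 is a methylene carbon bonded to C9, and C9 is double-bonded to C3, the other terminal methylene carbon. The six atoms C6, C2, C1, C8, C9 and C3 make an unbroken chain, with C8-C1 in its middle and a double bond at each end. The ethyl group on C1 is the one branch on that chain.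

What becomes of the double bonds? C3-C9 drops to a single bond, and C2-C6 drops to a single bond. C9-C8 rises to a double bond, and C1-C2 rises to a double bond.

What shape do the reacting atoms take on the way? At the saddle point in the calculation they form a ring of six atoms, and the ring is a boat.

What is new in the product? It is an unbranched chain of eight carbons, with C3-C6 as its new single bond. C8 is now a terminal methylene carbon. C1 now bears the ethyl group and one hydrogen, and its double bond to C2 is drawn trans.

Counted from the reactant at its lowest located minimum: electronic energies, gas phase, geometries from B3LYP-D3(BJ)/def2-SVP throughout. Between M06-2X/def2-TZVP and ωB97M-V/def2-TZVP this step's barrier moves by +2.3 kcal/mol: from 44.6 kcal/mol to 46.9 kcal/mol. The class's own record, 506 steps computed alike: a median move of +2.2 kcal/mol, eight of ten from +1.8 kcal/mol to +2.8 kcal/mol: this step lies inside that span. The barrier at M06-2X/def2-TZVP with the class's median added came within 0.6 kcal/mol of the barrier at ωB97M-V/def2-TZVP in eight of ten or more of these steps: allow for as much on a next step of the class. This step's own sum, 46.8 kcal/mol, misses its barrier at ωB97M-V/def2-TZVP by 0.1 kcal/mol: within the allowance.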